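What could the forecaster see, and what was hidden? It had the two reactants, `C=[CH:3][NH:2]C` and `O=[CH:4][NH:1]O`, the two products, `C[NH:2][CH:4]=O` and `C=[CH:3][NH:1]O`, and the list of bonds that change. It had none of the energies and none of the distances at the saddle point.

What do the drawn structures say? N2 carries a methyl group and is bonded to C3, a carbon of a vinyl group. N1 carries a hydroxyl group and is bonded to C4, the carbon that bears the carbonyl oxygen. In the products the two nitrogen atoms have exchanged their carbon partners. N2-C4 forms and C3-N1 forms. N1-C4 breaks and N2-C3 breaks. The four reacting atoms form a ring of four at the transition state, and each nitrogen keeps its hydrogen on both sides.

How high did the forecaster put the barrier? The forecaster reasoned that a swap of two single bonds within a four-membered arrangement gives poor overlap between the orbitals of the breaking and the forming bonds. It expected the barrier to stand above that of a polar addition or a hydrogen shift. The forecaster thought that both breaking bonds are strengthened by delocalisation of the nitrogen lone pairs, and that this would add to the cost. The carbonyl group, the vinyl group and the hydroxyl group were expected to ease the exchange only slightly.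

Where did it place the transition state? The forecaster argued that the bonds made are of the same sort as the bonds lost, so the two sides should differ only slightly in energy. From this it expected a transition state in the middle between the two sides. At C3 it expected both bonds to nitrogen to be stretched beyond an ordinary single bond, with the forming one guessed the more stretched of the two.

What geometry does the calculation give? The saddle point shows lengths of 1.57 Å for N2-C4 and 1.69 Å for C3-N1 and 1.64 Å for N1-C4 and 1.69 Å for N2-C3 at the transition state.

How far has each bond changed there? For what comes next, bond orders are Wiberg bond orders in the IAO basis and charges are IAO charges, at B3LYP-D3(BJ)/def2-SVP on the data set's geometries. For the forming bonds, N2-C4 has made 62% of its change in bond order at the transition state, and C3-N1 has made 56% of its change in bond order. For the breaking bonds, N1-C4 has made 42% of its change in bond order, and N2-C3 has made 44% of its change in bond order. Over the whole ring, the four forming and breaking bonds have made 51% of their change in bond order on average.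

On what footing do the energies stand? In this text the level is B3LYP-D3/TZVP in the gas phase and the energies are given in electronic energy, unless something else is named; a barrier is counted from the separate reactants, each as the data set optimised it on its own. The energies are the RGD1 data set's own, at B3LYP-D3/TZVP; the set assigned the saddle point to this reaction with a trained classifier and reports no path followed from it at a DFT level; bond orders and charges are ours, at B3LYP-D3(BJ)/def2-SVP on the data set's geometries.

How high is the climb? The calculation gives a 56.4 kcal/mol barrier in electronic energy at B3LYP-D3/TZVP in the gas phase (above the separate reactants, each as the data set optimised it on its own).

How do the two sides compare? The calculation gives a reaction energy of -4.4 kcal/mol in electronic energy at B3LYP-D3/TZVP in the gas phase (between the molecules of the two sides, each as the data set optimised it on its own). For the way back it gives a reverse barrier of 60.8 kcal/mol in electronic energy at B3LYP-D3/TZVP in the gas phase (above the separate products, each as the data set optimised it on its own).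

What became of the guesses? On the barrier, the blind forecast of 55.0 kcal/mol for the barrier in electronic energy at B3LYP-D3/TZVP in the gas phase (above the separate reactants, each as the data set optimised it on its own) came out 1.4 kcal/mol too low, which counts as a hit. On the place of the saddle point between the two sides, the blind forecast that the transition state would be central holds: the transition state is central. On the forming bond at C3, the blind forecast of 2.00 Å for C3-N1 at the transition state came out 0.31 Å too long. On the breaking bond at C3, the forecast of 1.90 Å for N2-C3 came out 0.21 Å too long.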